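`CO[B:6](OC)[CH2:5][C:1]#[CH:4].C[CH:9]=[O:7]>>CO[B:6](OC)[O:7][C@@H:9](C)[CH:4]=[C:1]=[CH2:5]`

`CO[B:6](OC)[CH2:5][C:1]#[CH:4].[CH2:9]=[O:7]>>CO[B:6](OC)[O:7][CH2:9][CH:4]=[C:1]=[CH2:5]`

The pair shown is made of two reactions of a single class: each time, from left to right as drawn, a propargylboration of an aldehyde, in which the far end of the triple bond takes the carbonyl carbon over a ring of six.

Same in both reactions: the boron partner `CO[B:6](OC)[CH2:5][C:1]#[CH:4]`. B6 carries two methoxy groups and the methylene carbon C5; C5 is bonded to C1, and C1 is triple-bonded to the terminal carbon C4. The other partner on the left-hand side is an aldehyde, with O7 double-bonded to C9: acetaldehyde, `C[CH:9]=[O:7]`, in the methyl member and formaldehyde, `[CH2:9]=[O:7]`, in the hydrogen member. The right-hand side of each is a single molecule: `CO[B:6](OC)[O:7][C@@H:9](C)[CH:4]=[C:1]=[CH2:5]` for the methyl member, `CO[B:6](OC)[O:7][CH2:9][CH:4]=[C:1]=[CH2:5]` for the hydrogen member. Two bonds are new there, C4-C9 and B6-O7, and C5-B6 is gone. O7-C9 drops to a single bond. C1-C5 rises to a double bond. C4-C1, triple on the left, is double on the right, and C4, C1 and C5 make up an allene. The one changed group stands on C9: a methyl group in the methyl member, a hydrogen in the hydrogen member. On the left-hand side C9 is the carbonyl carbon; on the right-hand side it links O7 and C4. On both sides, then, the group is directly on an atom whose bonds change.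

Neither the kind of energy nor the level changes: each number is an electronic reaction energy at B3LYP-D3(BJ)/def2-SVP; a difference of 1.0 kcal/mol or less is too close to call; above that, the lower reaction energy is the more negative or less positive one; a reaction energy is, for both members, the difference between the separate, relaxed molecules of the two sides, left-hand side subtracted from right-hand side; in the solvent model no structure is relaxed again: reactants and products stand as optimised in the gas phase.

The reaction energies in the gas phase are -47.6 kcal/mol (the methyl member) and -53.0 kcal/mol (the hydrogen member): the hydrogen member is lower in reaction energy by 5.4 kcal/mol.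

Taken in a conductor-like polarizable continuum model of acetonitrile, the reaction energy is -43.5 kcal/mol in the methyl member's case and -49.6 kcal/mol in the hydrogen member's; the two differ by 6.1 kcal/mol, with the hydrogen member the lower.

Subtracting the methyl member's reaction energy from the hydrogen member's gives the energy of a formal exchange: the hydrogen member's reaction forwards, the methyl member's backwards.

From the gas phase to the conductor-like model of acetonitrile, +4.1 kcal/mol is the shift of the methyl member's reaction energy and +3.4 kcal/mol that of the hydrogen member's; that takes the difference from -5.4 kcal/mol to -6.1 kcal/mol: a change of 0.7 kcal/mol.

For this class the count runs over 37 pairs, which draw on 41 reactions: 0.4 kcal/mol is the median size of a difference's change, 3.5 kcal/mol that of a reaction energy's shift; in eight pairs out of ten the change is 0.8 kcal/mol or less; a lower member can be named in the gas phase in 26 pairs: in the conductor-like model of acetonitrile the same member is lower in 26, the other in none, and the call is too close in none; this pair is one of the pairs counted for the class.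

Given a further pair from this class, take the difference as it stands in the gas phase and use that value in the conductor-like model of acetonitrile: eight pairs out of ten stay within 0.8 kcal/mol; of the 26 ranked pairs the ranking survives in 26; for a single reaction energy the median shift is 3.5 kcal/mol: at least twice a difference's 0.4 kcal/mol; whether the continuum model is right in itself, these counts do not say.

This pair's own difference changes by 0.7 kcal/mol between the two settings, within the rule's 0.8 kcal/mol; in the gas phase as in the conductor-like model of acetonitrile, the lower reaction energy belongs to the hydrogen member.

How often such an estimate holds was counted on some computed cases of the class; for further cases it may hold less often.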